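In the drawn reaction `C[CH:5](C)[N+:1](=C(N)N)[O-:2]>>C[CH:5](C)[O:2][N:1]=C(N)N`, the reacting carbon C5 bears two methyl groups and one hydrogen and sits on N1, and the reacting oxygen O2 sits on the same nitrogen. A carbon-oxygen bond forms and a carbon-nitrogen bond breaks: this step and the other members of its class, steps that start from one molecule, taken from a public data set and computed anew, share this pattern of bonds. Of a structure only the changing bonds, and which of them have an atom in common, decide on membership; 10 non-hydrogen atoms is the largest member's size. The reactant is a single neutral molecule with two formal charges on adjacent atoms: N1 is positive, and O2, a terminal oxygen bonded to N1 alone, is negative. Besides C5 and O2, N1 carries a double bond to a carbon, and that carbon bears two amino groups. C5 and O2 are both attached to N1 and stand two bonds apart. Reactant and product are isomers, each with eight non-hydrogen atoms, and neither structure as drawn contains a ring. The two changing bonds have C5 in common: C5-N1 breaks and C5-O2 forms in the same step. In the product, the new C5-O2 bond makes O2 a bridging oxygen between C5 and N1. C5 now bears oxygen in place of nitrogen, and N1 carries no formal charge. Measured from the minimum at the reactant end of the path, the two barriers share one level, B3LYP-D3(BJ)/def2-SVP in the gas phase, which also gave geometries and harmonic frequencies; in this class one molecule passes through the saddle point. A barrier with zero-point energy is the electronic barrier plus the change in the energy that vibrations retain at absolute zero. This step's barrier goes from 64.0 kcal/mol in electronic energy to 61.9 kcal/mol with zero-point energy: by -2.1 kcal/mol. -2.1 kcal/mol is the median correction over 137 of the class's steps, and -2.7 kcal/mol to -0.9 kcal/mol holds four in five of them; the step told here lies inside that range. A margin of 1.2 kcal/mol around the electronic barrier less 2.1 kcal/mol took in at least four in five of these steps: keep it for a further step. 64.0 kcal/mol less 2.1 kcal/mol leaves 61.9 kcal/mol; computed: 61.9 kcal/mol; the gap, 0.0 kcal/mol, lies inside the margin.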